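In `Fc1c(F)c(F)c([N:5]=[N+:1]=[N-:4])c(F)c1F.FC(F)C[C:7]#[CH:9]>>Fc1c(F)c(F)c(-[n:5]2[n:1][n:4][cH:9][c:7]2CC(F)F)c(F)c1F`, the azide chain runs N5, N1, N4: N5 carries a benzene ring with five fluorine atoms, and the terminal N4 carries no substituent. Of the two alkyne carbons, C7 bears a methylene group that leads on to a difluoromethyl end, and C9 bears a hydrogen atom. The two ends of the azide chain meet the two alkyne carbons: N5 meets the substituted C7, and N4 meets C9. Two bonds must form, N5-C7 and N4-C9. The product contains a five-membered ring of three nitrogen and two carbon atoms, with the fluorinated ring on N5 and the side chain on the neighbouring C7.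

The step drawn here, read from left to right, is a 1,3-dipolar cycloaddition of an azide to an alkyne.

How high is the barrier on the way to that ring, and how far apart do different levels of theory place it? The saddle point and the minima on both sides were optimised at B3LYP-D3(BJ)/def2-SVP, and every other level here is a single point on those geometries. The level is B3LYP-D3(BJ)/def2-SVP in the gas phase, the energies are given in electronic energy and a barrier is counted from the separated molecules, unless something else is named.

The geometry's own level gives a barrier that comes to 10.0 kcal/mol in electronic energy above the separated molecules at B3LYP-D3(BJ)/def2-SVP in the gas phase. A single point with the same functional and another basis set yields a barrier that comes to 8.2 kcal/mol in electronic energy above the separated molecules at B3LYP-D3(BJ)/6-31G(d)//B3LYP-D3(BJ)/def2-SVP in the gas phase. A second functional on that basis set gives a barrier that comes to 14.6 kcal/mol in electronic energy above the separated molecules at M06-2X/6-31G(d)//B3LYP-D3(BJ)/def2-SVP in the gas phase. Three further single points share one basis set. The first of them yields a barrier that comes to 14.8 kcal/mol in electronic energy above the separated molecules at PBE0-D3(BJ)/def2-TZVP//B3LYP-D3(BJ)/def2-SVP in the gas phase. The second gives a barrier that comes to 16.9 kcal/mol in electronic energy above the separated molecules at ωB97M-V/def2-TZVP//B3LYP-D3(BJ)/def2-SVP in the gas phase. The third gives a barrier that comes to 19.6 kcal/mol in electronic energy above the separated molecules at ωB97X-D/def2-TZVP//B3LYP-D3(BJ)/def2-SVP in the gas phase.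

What separates the two ends of the step? The two levels with the shared functional give a -71.9 kcal/mol reaction energy in electronic energy between the separate, relaxed molecules of the two sides at B3LYP-D3(BJ)/def2-SVP in the gas phase and a -73.9 kcal/mol reaction energy in electronic energy between the separate, relaxed molecules of the two sides at B3LYP-D3(BJ)/6-31G(d)//B3LYP-D3(BJ)/def2-SVP in the gas phase. The second functional on the basis set of the first single point gives a -76.4 kcal/mol reaction energy in electronic energy between the separate, relaxed molecules of the two sides at M06-2X/6-31G(d)//B3LYP-D3(BJ)/def2-SVP in the gas phase. The three levels that share a basis set give a -73.5 kcal/mol reaction energy in electronic energy between the separate, relaxed molecules of the two sides at PBE0-D3(BJ)/def2-TZVP//B3LYP-D3(BJ)/def2-SVP in the gas phase, a -72.2 kcal/mol reaction energy in electronic energy between the separate, relaxed molecules of the two sides at ωB97M-V/def2-TZVP//B3LYP-D3(BJ)/def2-SVP in the gas phase and a -70.5 kcal/mol reaction energy in electronic energy between the separate, relaxed molecules of the two sides at ωB97X-D/def2-TZVP//B3LYP-D3(BJ)/def2-SVP in the gas phase.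

How large is each shift of the barrier against the geometry's own level? The single points can be taken in the same order. In electronic energy in the gas phase, the change from B3LYP-D3(BJ)/def2-SVP to B3LYP-D3(BJ)/6-31G(d)//B3LYP-D3(BJ)/def2-SVP lowers the barrier, counted from the separated molecules, by 1.8 kcal/mol. Next, in electronic energy in the gas phase, the change from B3LYP-D3(BJ)/def2-SVP to M06-2X/6-31G(d)//B3LYP-D3(BJ)/def2-SVP raises the barrier, counted from the separated molecules, by 4.6 kcal/mol. For the first of the three levels that share a basis set, in electronic energy in the gas phase, the change from B3LYP-D3(BJ)/def2-SVP to PBE0-D3(BJ)/def2-TZVP//B3LYP-D3(BJ)/def2-SVP raises the barrier, counted from the separated molecules, by 4.8 kcal/mol. For the second, in electronic energy in the gas phase, the change from B3LYP-D3(BJ)/def2-SVP to ωB97M-V/def2-TZVP//B3LYP-D3(BJ)/def2-SVP raises the barrier, counted from the separated molecules, by 6.9 kcal/mol. For the third, in electronic energy in the gas phase, the change from B3LYP-D3(BJ)/def2-SVP to ωB97X-D/def2-TZVP//B3LYP-D3(BJ)/def2-SVP raises the barrier, counted from the separated molecules, by 9.6 kcal/mol.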